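`c1cc(-c2ccoc2)[n:7][c:6]([N:8]=[N+:9]=[N-:1])c1>>c1cc(-c2ccoc2)[n:7]2[n:1][n:9][n:8][c:6]2c1`

`Clc1ccc[c:6]([N:8]=[N+:9]=[N-:1])[n:7]1>>Clc1ccc[c:6]2[n:8][n:9][n:1][n:7]12`

Read from left to right, both reactions drawn here are of one class: each is an azide-tetrazole ring closure.

What stays the same is the working end of both molecules. Each starting material is a pyridine ring with an azide group on C6, the ring carbon bonded to the ring nitrogen N7. The azide is a chain of three nitrogens: N8 sits on C6, N9 is the middle atom and N1 is the free end. In the 3-furyl member and the chloro member alike, N7-N1 forms, and that one new bond closes a five-membered ring of N7, C6, N8, N9 and N1. As drawn, no bond breaks. C6-N8 gains double-bond character, and the formal charges of the azide are gone from the drawn product.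

The one group that changes sits on the other ring carbon bonded to N7. The 3-furyl member has a furan ring there, joined through one of its carbons; the chloro member has a chlorine atom. In both, the group stands next to N7, the atom that gains a bond, and not on a reacting atom. Each product is a fused pair of rings, a tetrazole ring and a six-membered ring sharing N7 and C6, with the group still on its carbon.

Both levels use one set of geometries, optimised at B3LYP-D3(BJ)/def2-SVP; two barriers that lie 1.0 kcal/mol or less apart count as too close to call; all barriers here are electronic energies in the gas phase; both members' barriers are counted from the reactant at its lowest located minimum.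

The 3-furyl member's barrier stands at 20.7 kcal/mol and the chloro member's at 23.7 kcal/mol at B3LYP/def2-SVP; between the two lies a gap of 3.0 kcal/mol, the 3-furyl member being the lower.

At B3LYP-D3(BJ)/def2-SVP the barrier is 19.6 kcal/mol for the 3-furyl member and 22.9 kcal/mol for the chloro member: the two lie 3.3 kcal/mol apart, and the 3-furyl member has the lower barrier.

The 3-furyl member's barrier moves by -1.1 kcal/mol from B3LYP/def2-SVP to B3LYP-D3(BJ)/def2-SVP, the chloro member's by -0.8 kcal/mol: the gap (the chloro member's barrier less the 3-furyl member's) goes from +3.0 kcal/mol to +3.3 kcal/mol and so moves by 0.3 kcal/mol.

Over 424 counted pairs, made of 368 reactions of this class, the same change of level moves a barrier by 0.6 kcal/mol in the median and a pair's gap by 0.1 kcal/mol, sizes without sign; eight of ten gaps move by 0.1 kcal/mol or less; 86 of the pairs have a gap that is called at B3LYP/def2-SVP: at B3LYP-D3(BJ)/def2-SVP the order is kept in 79 of these, turned round in none and too close to call in 7; this pair is one of those counted.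

As for a further pair of this class, the estimate of the gap at B3LYP-D3(BJ)/def2-SVP is the gap at B3LYP/def2-SVP, to within 0.1 kcal/mol in eight cases of ten; the barriers themselves move at least twice as far: 0.6 kcal/mol in the median against 0.1 kcal/mol; what is counted is what the change of level does to a pair's gap, not the error of either level.

This pair's own move of the gap, 0.3 kcal/mol, lies beyond the 0.1 kcal/mol that covers eight cases of ten; and the order stands: the lower barrier is the 3-furyl member's at B3LYP/def2-SVP and at B3LYP-D3(BJ)/def2-SVP.

How often such an estimate holds was counted on some computed cases of the class; for further cases it may hold less often.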